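`[C-:4]#[O+:3].N/C=[CH:1]/[NH:5]O`

Let us write up the bonds that have to be made and broken. C4-C1 forms, N5-C4 forms, and N5-C1 breaks. The two reactants are `[C-:4]#[O+:3]` and `N/C=[CH:1]/[NH:5]O`, and the product is `N/C=[CH:1]/[C:4](=[O:3])[NH:5]O`.

We read the drawings for a moment. C4 is the carbon of the small partner and carries only O3. In the other partner C1 is an alkene carbon, and it holds N5 by a single bond; N5 in turn carries a hydrogen and a hydroxyl group. At the opposite end of the alkene sits an amino group, which has no label and is drawn the same on both sides of the arrow. In the product C4 stands between C1 and N5 and keeps O3 as a carbonyl oxygen. So the carbon atom is inserted into the bond that joined C1 and N5. The three atoms C1, C4 and N5 make up a three-membered ring at the transition state, and O3 hangs outside that ring on C4.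

What do we want to know? Where on the path does the transition state lie? How do the changes at N5 compare there, the bond it gives up and the bond it takes on? Does the path pass through any resting place? And how high is the climb?

Two conventions go on the board, and then we walk. For the bonds, charges are IAO charges and bond orders are Wiberg bond orders in the IAO basis. For the energies, what follows is electronic energy at B3LYP-D3(BJ)/def2-SVP in the gas phase wherever nothing else is named, with each barrier counted from the complex of the two partners.

We start at the reactant end and look at where C4 stands relative to its two future neighbours, and at the bond between C1 and N5. The calculation finds that at 2% of the stretch of the path in which the bonds change the electronic energy at B3LYP-D3(BJ)/def2-SVP in the gas phase is 6.8 kcal/mol above the complex of the two partners, with C4-C1 at 2.68 Å (bond order 0.02), N5-C4 at 2.25 Å (0.20), N5-C1 at 1.42 Å (1.04).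

Next we ask about the overall shape of the route and the place of its summit. In the calculation the path runs in one stage. On that route the transition state lies at 72% of the stretch of the path in which the bonds change, and judged by how far the bond changes have come, the transition state is late.

Now to the two bonds at N5, viewed at the summit itself. There, at the transition state, N5-C1 is less advanced than N5-C4.

For each of the three ring bonds we can also mark its own midpoint on the route. N5-C4 is half changed at 51% of the stretch of the path in which the bonds change. C4-C1 is half changed at 66% of that stretch. N5-C1 is half changed at 73% of that stretch.

Just beyond the summit we look at the same three distances in the ring once again, with an eye on what remains between C1 and N5. The computed path shows that at 75% of the stretch of the path in which the bonds change the electronic energy at B3LYP-D3(BJ)/def2-SVP in the gas phase is 67.5 kcal/mol above the complex of the two partners, with C4-C1 at 1.68 Å (bond order 0.71), N5-C4 at 1.48 Å (0.98), N5-C1 at 1.76 Å (0.50).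

That leaves the height of the climb. The path we have walked has a barrier in electronic energy above the complex of the two partners at B3LYP-D3(BJ)/def2-SVP in the gas phase that comes to 67.9 kcal/mol. With the energy evaluated again on the same geometries, we obtain a barrier in electronic energy above the complex of the two partners at ωB97M-V/def2-TZVP//B3LYP-D3(BJ)/def2-SVP in the gas phase that comes to 78.0 kcal/mol.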